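In `C[Si](C)(C)[C:9]([CH:2]=[CH2:5])=[CH2:4]` a trimethylsilyl group sits on C9, an inner carbon of the diene, and C9 is bonded to the methylene end C4 and to C2, which carries the second methylene end C5. In `FC[CH:7]=[O:6]` a fluoromethyl group sits on the carbonyl carbon C7, which is double-bonded to O6. The two molecules join to `C[Si](C)(C)[C:9]1=[CH:2][CH2:5][O:6][C@H:7](CF)[CH2:4]1`, a six-membered ring that holds C9, C2, C5, O6, C7 and C4. Two bonds form, C4-C7 and C5-O6. C9-C2 rises to a double bond, and C4-C9, C2-C5 and C7-O6 each drops to a single bond. The silyl group ends on a ring carbon of the new double bond, and the fluoromethyl group ends on C7, next to the ring oxygen O6.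

The step drawn here, read from left to right, is a hetero-Diels-Alder reaction of a diene with a heterodienophile.

At the saddle point the reacting atoms form a ring of six atoms, and the shape is endo. The saddle point and the minima on both sides were optimised at B3LYP-D3(BJ)/def2-SVP; every other level below is a single point on those geometries. How high is the barrier of this step, and what does each single point do to that number? What energy separates the two sides? The level is B3LYP-D3(BJ)/def2-SVP in the gas phase, the energies are given in electronic energy and a barrier is counted from the separated molecules, unless something else is named.

The first single point keeps the functional of the geometry's own level and changes the basis set. With B3LYP-D3(BJ)/def2-SVP as the reference, B3LYP-D3(BJ)/def2-TZVP//B3LYP-D3(BJ)/def2-SVP gives a barrier, counted from the separated molecules, that is 6.0 kcal/mol higher, in electronic energy in the gas phase. The second single point changes functional and basis set alike. With B3LYP-D3(BJ)/def2-SVP as the reference, M06-2X/6-31G(d)//B3LYP-D3(BJ)/def2-SVP gives a barrier, counted from the separated molecules, that is 2.1 kcal/mol higher, in electronic energy in the gas phase. The third also changes both. With B3LYP-D3(BJ)/def2-SVP as the reference, ωB97X-D/6-311+G(d,p)//B3LYP-D3(BJ)/def2-SVP gives a barrier, counted from the separated molecules, that is 7.4 kcal/mol higher, in electronic energy in the gas phase. How high, then, is the barrier itself at each of these levels? The barrier in electronic energy above the separated molecules in the gas phase, always with the saddle point and the minima on both sides as optimised at B3LYP-D3(BJ)/def2-SVP, comes to 12.2 kcal/mol at B3LYP-D3(BJ)/def2-SVP, 18.2 kcal/mol at B3LYP-D3(BJ)/def2-TZVP, 14.3 kcal/mol at M06-2X/6-31G(d) and 19.6 kcal/mol at ωB97X-D/6-311+G(d,p).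

Now the reaction energies, taken in the same order of levels. The step to the ring carries a reaction energy of -32.4 kcal/mol in electronic energy between the separate, relaxed molecules of the two sides at B3LYP-D3(BJ)/def2-SVP in the gas phase. The first single point yields a reaction energy of -25.0 kcal/mol in electronic energy between the separate, relaxed molecules of the two sides at B3LYP-D3(BJ)/def2-TZVP//B3LYP-D3(BJ)/def2-SVP in the gas phase. The second single point yields a reaction energy of -38.4 kcal/mol in electronic energy between the separate, relaxed molecules of the two sides at M06-2X/6-31G(d)//B3LYP-D3(BJ)/def2-SVP in the gas phase. The third single point yields a reaction energy of -31.7 kcal/mol in electronic energy between the separate, relaxed molecules of the two sides at ωB97X-D/6-311+G(d,p)//B3LYP-D3(BJ)/def2-SVP in the gas phase.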